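`C[SiH:9](C)[CH2:7]/[CH:2]=[CH:8]/C1OCCO1>>C[SiH:9](C)[C@H:8](C1OCCO1)[CH:2]=[CH2:7]`

`CC(C)(C)/[CH:8]=[CH:2]/[CH2:7][SiH:9](C)C>>CC(C)(C)[C@H:8]([SiH:9](C)C)[CH:2]=[CH2:7]`

The two reactions drawn here belong to one class: read from left to right, each is a 1,3-silyl shift of an allylsilane.

Both reactions share one core: a silicon atom, Si9, carrying two methyl groups and a hydrogen, sits on the methylene carbon C7, and C7 is joined to C2, which is double-bonded to C8. In the 1,3-dioxolan-2-yl member and in the tert-butyl member alike, the silicon passes from one end of this three-carbon chain to the other. Si9-C8 forms and Si9-C7 breaks. Along the chain, C7-C2 rises to a double bond and C2-C8 drops to a single bond. The one group that changes stands on C8, the atom that takes the new bond to silicon. In the 1,3-dioxolan-2-yl member it is a five-membered ring of three carbons and two oxygens, attached through the carbon between the two oxygens. In the tert-butyl member it is a carbon carrying three methyl groups. Each product is a terminal alkene, with C2 and C7 as its two alkene carbons. C8 now carries a hydrogen, Si9, C2 and the changed group, four different neighbours, and is drawn with one configuration.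

Both kinds of energy are computed on one set of geometries, optimised at B3LYP-D3(BJ)/def2-SVP, with the harmonic frequencies from there; which barrier is the lower is said only for gaps over 1.0 kcal/mol; all barriers here come from one level, B3LYP-D3(BJ)/def2-SVP, in the gas phase; for either member a barrier is the height above the reactant at its lowest located minimum; the free energies are for 298.15 K, each molecule taken as an ideal gas at 1 atm.

In electronic energy one finds a barrier of 50.3 kcal/mol for the 1,3-dioxolan-2-yl member and of 52.1 kcal/mol for the tert-butyl member; the 1,3-dioxolan-2-yl member's is the lower by 1.8 kcal/mol.

For the 1,3-dioxolan-2-yl member the barrier in free energy is 50.1 kcal/mol, for the tert-butyl member it is 52.7 kcal/mol; between the two lies a gap of 2.6 kcal/mol, the 1,3-dioxolan-2-yl member being the lower.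

Going from electronic energy to free energy, the barrier of the 1,3-dioxolan-2-yl member moves by -0.2 kcal/mol, that of the tert-butyl member by +0.6 kcal/mol; the tert-butyl member's barrier less the 1,3-dioxolan-2-yl member's makes a gap of +1.8 kcal/mol before the change and of +2.6 kcal/mol after, a move of 0.8 kcal/mol.

Across 245 counted pairs of 186 reactions in this class, a gap moves by 0.3 kcal/mol in the median where a barrier moves by 0.4 kcal/mol (sizes alone), and by 0.6 kcal/mol or less in eight pairs of ten; the order that is called in electronic energy, in 158 pairs, stands in free energy in 145, is turned round in none and is too close to call in 13; this pair is among those counted.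

As for a further pair of this class, carry the gap over from electronic energy to free energy unchanged and allow 0.6 kcal/mol, which covers eight cases of ten; a barrier by itself moves by 0.4 kcal/mol in the median, more than a gap (0.3 kcal/mol) but less than twice as far; none of these numbers says how accurate the harmonic treatment is.

Here the gap moves by 0.8 kcal/mol, which is beyond the allowance of 0.6 kcal/mol; the 1,3-dioxolan-2-yl member has the lower barrier in electronic energy and in free energy alike: the order holds.

How often such an estimate holds was counted on some computed cases of the class; for further cases it may hold less often.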